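Notes to self: the groups at the reacting atoms, as drawn in `COC(=O)[C:2](C#N)=[N+:1]=[N-:5].CO/[CH:9]=[CH:6]/C>>COC(=O)[C@@:2]1(C#N)[N:1]=[N:5][C@@H:9](OC)[C@@H:6]1C`. In the left molecule C2 is the diazo carbon. It carries an ester group, a methyl ester, and a cyano group, and its third neighbour is N1. N1 has the formal plus charge and is joined to the terminal N5, which has the formal minus charge. The other molecule has its double bond between C6 and C9. C9 carries a methoxy group and one hydrogen, C6 carries a methyl group and one hydrogen, and the methoxy and methyl groups are drawn trans across that double bond.

As drawn, from left to right, this step is a 1,3-dipolar cycloaddition of a diazo compound to an alkene.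

Two bonds form, and each one links the two molecules. C2-C6 forms between the diazo carbon and the alkene carbon with the methyl group. N5-C9 forms between the terminal nitrogen and the alkene carbon with the methoxy group. C2-N1 drops to a single bond. C6-C9 drops to a single bond. N1-N5 is drawn double on both sides of the arrow, and the drawing of the product has no formal charges on N1 and N5. At the saddle point the reacting atoms form a ring of five atoms, and the ester's carbonyl group is s-trans to the reacting C2-N1 double bond.

New in the product is a five-membered ring of C2, N1, N5, C9 and C6, with the two nitrogens side by side in it. C2 now bears the ester group, the cyano group, N1 and C6, and has no hydrogen. C9 bears the methoxy group, one hydrogen, N5 and C6. C6 bears the methyl group, one hydrogen, C2 and C9. Each of these three ring carbons is drawn as a stereocentre.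

Counted from the separated molecules; in this class two molecules meet at the saddle point; all at B3LYP-D3(BJ)/def2-SVP, geometries and harmonic frequencies too, as ideal gases at 298.15 K and 1 atm each. The Gibbs free energy of activation is the electronic barrier plus the changes in zero-point energy and thermal enthalpy, plus the entropy term, which is minus the temperature times the change in entropy. The barrier goes from 17.3 kcal/mol in electronic energy to 31.0 kcal/mol in free energy: by +13.7 kcal/mol. By itself the entropy term is +13.5 kcal/mol: two molecules that moved freely are one unit at the saddle point, and that motion is now vibration. 641 reactions of the class are counted: their median correction is +14.4 kcal/mol, and four of five run from +13.4 kcal/mol to +15.5 kcal/mol; here it lies inside that range. For a further reaction of the class: its electronic barrier plus 14.4 kcal/mol, margin 1.1 kcal/mol: enough in at least four of five counted reactions. This reaction's own sum, 31.7 kcal/mol, misses the computed 31.0 kcal/mol by 0.7 kcal/mol: inside the margin.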